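For the step `C/[N+:6]([CH2-:5])=[CH:3]\[C:2](C)=O.CC[C:9]#[C:1]C>>CC[C:9]1=[C:1](C)[CH2:5][N:6](C)[C@@H:3]1[C:2](C)=O`, how high is the barrier, how long are the two forming bonds at the transition state, and where on the path does that transition state stand?

Looking at the structures, the forecaster reasoned that the acetyl group would draw electron density away from C3 and that the bare C5 would be the most carbanion-like carbon. The step drawn here, read from left to right, is a 1,3-dipolar cycloaddition of an azomethine ylide to an alkyne. Partner A is `[CH2-:5]/[N+:6](C)=[CH:3]/[C:2](C)=O`, which bears C2, C3, C5 and N6, and partner B is `C[C:1]#[C:9]CC`, which bears C1 and C9.

The drawn structures settle what has to change. In partner A, N6 carries a formal positive charge and a methyl group, C5 is a methylene end with a formal negative charge, and C3 bears one hydrogen and the acetyl group, whose carbonyl carbon is C2. Partner B is an open chain with a triple bond between C9 and C1, where C1 bears a methyl group and C9 an ethyl group. Two bonds are new on the right of the arrow, C3-C9 and C5-C1. The product holds a five-membered ring with one nitrogen in it. There N6 keeps its methyl group, C3 keeps the acetyl group, the C3-N6 double bond has become a single bond, and C9 and C1 share a double bond and keep their alkyl groups.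

The forecaster judged C5 to be open to approach and C1 to be the less encumbered end of the triple bond. It reasoned that C3-C9 would pair the acetyl-bearing carbon with the ethyl-bearing carbon. The forecaster concluded that C5-C1 should be the shorter forming bond at the transition state and C3-C9 the longer. The forecaster argued that partner B had no activating substituent and that the carbonyl would stabilise partner A, so neither partner should be especially reactive. From this the forecaster inferred a figure for the barrier. The forecaster also reasoned that two pi bonds would turn into two sigma bonds in a five-membered ring and that this would release a great deal of energy. It concluded that the transition state should stand early on the path. The forecaster pictured both forming bonds as still long at that point.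

Now the calculation. Here the level is M06-2X/def2-TZVP//B3LYP-D3(BJ)/def2-SVP in the gas phase, energies are told in enthalpy and a barrier is measured from the separated molecules, save where something else is named. The path runs in one stage. For partner A the calculation places the HOMO of partner A at -5.2 eV at B3LYP-D3(BJ)/def2-SVP and the LUMO of partner A at -1.5 eV at B3LYP-D3(BJ)/def2-SVP. Partner B has the HOMO of partner B at -6.7 eV at B3LYP-D3(BJ)/def2-SVP and the LUMO of partner B at 1.2 eV at B3LYP-D3(BJ)/def2-SVP. Of the two possible pairings, the gap from the HOMO of partner B to the LUMO of partner A at B3LYP-D3(BJ)/def2-SVP, 5.3 eV, is smaller than the gap from the HOMO of partner A to the LUMO of partner B at B3LYP-D3(BJ)/def2-SVP, 6.4 eV. Across the whole step comes a -64.8 kcal/mol reaction energy between the separate, relaxed molecules of the two sides, in enthalpy at M06-2X/def2-TZVP//B3LYP-D3(BJ)/def2-SVP in the gas phase.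

Next is the height of the climb. One set of structures, the saddle point and the minima on both sides as optimised at B3LYP-D3(BJ)/def2-SVP, gives a barrier in enthalpy above the separated molecules in the gas phase of 5.1 kcal/mol at B3LYP-D3(BJ)/def2-SVP, 3.9 kcal/mol at B3LYP-D3(BJ)/6-31G(d), 8.1 kcal/mol at B3LYP-D3(BJ)/def2-TZVP, 8.2 kcal/mol at ωB97X-D/6-311+G(d,p) and 9.2 kcal/mol at M06-2X/def2-TZVP. The blind forecast of 19.5 kcal/mol for the barrier in enthalpy above the separated molecules at M06-2X/def2-TZVP//B3LYP-D3(BJ)/def2-SVP in the gas phase proved 10.3 kcal/mol too high.

The saddle point studied here has the acetyl carbonyl group s-cis to the reacting C3-N6 double bond. Its optimised structure has a C3-C9 distance of 2.53 Å at the transition state. The forecast of 2.45 Å for C3-C9 proved 0.08 Å too short, which counts as a hit. The other forming bond in that structure shows a C5-C1 distance of 2.25 Å. The forecast of 2.25 Å for C5-C1 proved exactly right, which counts as a hit. The finished ring has a C3-C9 distance of 1.53 Å at the product end of the path and a C5-C1 distance of 1.52 Å.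

How far have the bonds come at the saddle point? Bond orders are Wiberg bond orders in the IAO basis and charges are IAO charges, at B3LYP-D3(BJ)/def2-SVP. The forming bonds show a C3-C9 bond order of 0.20 at the transition state and a C5-C1 bond order of 0.30. Neighbouring bonds carry a C9-C1 bond order of 2.49, a C3-C2 bond order of 1.18 and a C5-N6 bond order of 1.38. Across the new contacts, partner A has given up 0.06 e of charge at the transition state, and partner B has taken up 0.06 e of charge at the transition state. Measured against the product, C3-C9 has covered 21% of the way to its product bond order at the transition state, and C5-C1 has covered 30% of the way to its product bond order. The two forming bonds have made 25% of their change in bond order on average. The blind forecast that the transition state would be early holds: this is an early transition state.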